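`CO[C:2](C)=[C:8]=O.C1COC(C[CH:1]=[O:4])O1`

Two bonds have to be made, C2-C1 and C8-O4, and the reaction as drawn is `CO[C:2](C)=[C:8]=O.C1COC(C[CH:1]=[O:4])O1>>CO[C@@:2]1(C)[C:8](=O)[O:4][C@H:1]1CC1OCCO1`. The step drawn here, read from left to right, is a [2+2] cycloaddition of a ketene with a carbonyl compound to a beta-lactone. C2 carries the methoxy group and the methyl group, C8 is the central carbon of the ketene, C1 is the carbonyl carbon of the aldehyde, and O4 is its oxygen. In the drawn product, C2-C8 drops to a single bond and C1-O4 drops to a single bond. The product carries a four-membered ring.

A sceptic asks what a quoted barrier is a barrier of. How high is the saddle point above the starting molecules? In which kind of energy is that height counted? How far does the number move when the kind of energy changes?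

Before any number can be weighed, its terms have to be known: barriers are counted from the separated molecules; unless something else is named they are given in electronic energy, in the gas phase, at ωB97M-V/def2-TZVP//B3LYP-D3(BJ)/def2-SVP. On that footing the step faces a barrier in electronic energy above the separated molecules at ωB97M-V/def2-TZVP//B3LYP-D3(BJ)/def2-SVP in the gas phase that comes to 19.4 kcal/mol.

What does the zero-point energy do to that number? The calculation returns a barrier in electronic energy with zero-point energy above the separated molecules at ωB97M-V/def2-TZVP//B3LYP-D3(BJ)/def2-SVP in the gas phase that comes to 20.5 kcal/mol. Does enthalpy move it? For this quantity the step shows a barrier in enthalpy above the separated molecules at ωB97M-V/def2-TZVP//B3LYP-D3(BJ)/def2-SVP in the gas phase that comes to 19.8 kcal/mol.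

The next question concerns free energy, and now two further choices have to be named. Going from electronic energy to free energy (harmonic, 1 atm) at B3LYP-D3(BJ)/def2-SVP in the gas phase raises the barrier, counted from the separated molecules, by 14.3 kcal/mol. The same saddle point then stands at a barrier in free energy (harmonic, 1 atm) above the separated molecules at ωB97M-V/def2-TZVP//B3LYP-D3(BJ)/def2-SVP in the gas phase that comes to 33.7 kcal/mol.

How much hangs on the treatment of the low modes? Here the calculation arrives at a barrier in free energy (low modes after Grimme, 1 atm) above the separated molecules at ωB97M-V/def2-TZVP//B3LYP-D3(BJ)/def2-SVP in the gas phase that comes to 34.7 kcal/mol.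

One choice remains open. The standard state of a free energy for dissolved molecules fixes their concentration at a set molarity in place of a set pressure. With harmonic modes, this choice leads to a barrier in free energy (harmonic, 1 M) above the separated molecules at ωB97M-V/def2-TZVP//B3LYP-D3(BJ)/def2-SVP in the gas phase that comes to 31.8 kcal/mol. The fourth combination comes out as a barrier in free energy (low modes after Grimme, 1 M) above the separated molecules at ωB97M-V/def2-TZVP//B3LYP-D3(BJ)/def2-SVP in the gas phase that comes to 32.8 kcal/mol.

Where does the step lead? The path has a reaction energy of -35.9 kcal/mol in electronic energy between the minima at the two ends of the path at B3LYP-D3(BJ)/def2-SVP in the gas phase. The path also has a reaction energy of -39.2 kcal/mol in electronic energy between the minima at the two ends of the path at ωB97M-V/def2-TZVP//B3LYP-D3(BJ)/def2-SVP in the gas phase.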